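Notes to self on `C/[C:4]([CH:1]=[CH2:9])=[C:8](/C)N>>C[C:4]1=[CH:1][CH2:9][C:8]1(C)N`. Start with what sits where in `C/[C:4]([CH:1]=[CH2:9])=[C:8](/C)N`. C8 carries a methyl group and the amino group, and is double-bonded to C4. C4 carries a methyl group of its own and is single-bonded to C1. C1 has one hydrogen and is double-bonded to C9, the terminal methylene end. So the four labelled carbons make a chain, C8, C4, C1, C9, with double bonds at both ends of it and a single bond in the middle.

Now the product, `C[C:4]1=[CH:1][CH2:9][C:8]1(C)N`. C8 and C9 are joined, so a carbocycle of four members has closed, and C8 is now a saturated carbon that still holds its methyl and amino groups. One bond forms as drawn: C8-C9 is the new bond. Of the others, C8-C4 drops to a single bond, C4-C1 rises to a double bond, and C1-C9 drops to a single bond. Nothing breaks outright. At the saddle point the reacting atoms form a ring of four atoms, the same four labelled carbons.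

What is open: how high is the climb to that saddle point? How does the energy of the closed product compare with that of the open chain? And how does each number depend on the level named beside it?

Convention before any energy: the level is B3LYP-D3(BJ)/def2-SVP in the gas phase and the energies are given in electronic energy, unless something else is named; a barrier is counted from the minimum at the reactant end of the path. The saddle point and both minima were optimised there, and the other levels are single points on those structures.

For the climb, the calculation finds a barrier in electronic energy above the minimum at the reactant end of the path at B3LYP-D3(BJ)/def2-SVP in the gas phase that comes to 37.0 kcal/mol. Between the two ends it has a reaction energy in electronic energy between the minima at the two ends of the path at B3LYP-D3(BJ)/def2-SVP in the gas phase that comes to 10.9 kcal/mol.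

Next level, same basis set. Here the step shows a barrier in electronic energy above the minimum at the reactant end of the path at B3LYP/def2-SVP//B3LYP-D3(BJ)/def2-SVP in the gas phase that comes to 37.4 kcal/mol. As for the difference, going from B3LYP-D3(BJ)/def2-SVP to B3LYP/def2-SVP//B3LYP-D3(BJ)/def2-SVP, in electronic energy in the gas phase, moves the barrier, counted from the minimum at the reactant end of the path, by 0.4 kcal/mol, which counts as about the same. The computed balance between the ends is a reaction energy in electronic energy between the minima at the two ends of the path at B3LYP/def2-SVP//B3LYP-D3(BJ)/def2-SVP in the gas phase that comes to 10.9 kcal/mol.

Then the remaining level. The closure comes with a barrier in electronic energy above the minimum at the reactant end of the path at ωB97M-V/def2-TZVP//B3LYP-D3(BJ)/def2-SVP in the gas phase that comes to 37.9 kcal/mol, alongside a reaction energy in electronic energy between the minima at the two ends of the path at ωB97M-V/def2-TZVP//B3LYP-D3(BJ)/def2-SVP in the gas phase that comes to 6.9 kcal/mol. For the barrier, going from B3LYP-D3(BJ)/def2-SVP to ωB97M-V/def2-TZVP//B3LYP-D3(BJ)/def2-SVP, in electronic energy in the gas phase, moves the barrier, counted from the minimum at the reactant end of the path, by 0.9 kcal/mol, which counts as about the same.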